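What sits on the reacting atoms? In `COC[N:9]=[N+:4]=[N-:1]` N9 carries a methoxymethyl group, and in `COC(=O)OC[C:2]#[CH:5]` the internal carbon C2 carries a methylene joined to the oxygen of a methyl carbonate, while the terminal carbon C5 carries a hydrogen. The step as drawn is `COC[N:9]=[N+:4]=[N-:1].COC(=O)OC[C:2]#[CH:5]>>COC[n:9]1[n:4][n:1][cH:5][c:2]1COC(=O)OC`. As drawn, from left to right, this step is a 1,3-dipolar cycloaddition of an azide to an alkyne. N9-C2 and N1-C5 are the bonds that form. The product `COC[n:9]1[n:4][n:1][cH:5][c:2]1COC(=O)OC` holds a five-membered ring with the two substituted atoms, N9 and C2, side by side.

What should such groups do to the climb? The forecaster reasoned that the methoxymethyl group would leave the azide close to an ordinary alkyl azide. It reasoned that the oxygen on the methylene would hardly polarise the triple bond. The forecaster concluded that the barrier would depend mainly on the distortion needed to bend both molecules toward the ring. The forecaster expected a little extra cost from the two substituents standing adjacent on the ring. On the energy of the whole step, the forecaster reasoned that two strong sigma bonds would replace a carbon-carbon pi bond and a nitrogen-nitrogen pi bond, and that the new ring would add a further gain.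

Before any energy, the terms of the count: the setting, unless another is named: electronic energy, ωB97M-V/def2-TZVP//B3LYP-D3(BJ)/def2-SVP, the gas phase, with a barrier measured from the separated molecules. How high, then, is the saddle point? The calculation finds a 16.5 kcal/mol barrier at ωB97M-V/def2-TZVP//B3LYP-D3(BJ)/def2-SVP in the gas phase, in electronic energy, above the separated molecules. The blind forecast of 25.5 kcal/mol for the barrier in electronic energy above the separated molecules at ωB97M-V/def2-TZVP//B3LYP-D3(BJ)/def2-SVP in the gas phase proved 9.0 kcal/mol too high.

Does that answer depend on where the count starts? The two molecules also form a complex, and from that minimum the saddle point stands at a 22.2 kcal/mol barrier at ωB97M-V/def2-TZVP//B3LYP-D3(BJ)/def2-SVP in the gas phase, in electronic energy, above the complex of the two partners. How far apart do the two zeros lie on the level of the geometries? Counted from the complex of the two partners the barrier in electronic energy at B3LYP-D3(BJ)/def2-SVP in the gas phase is 8.5 kcal/mol higher than counted from the separated molecules. One caution: in a basis of this size each partner borrows the other's basis functions once the two are close, which lowers the complex and the transition state by a few kcal/mol against the separated molecules (basis-set superposition).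

What happens if the structures stay fixed and the level changes? Level after level on the same structures (the saddle point and the minima on both sides, from B3LYP-D3(BJ)/def2-SVP), the barrier in electronic energy above the separated molecules in the gas phase reads 10.5 kcal/mol at B3LYP-D3(BJ)/def2-SVP, 16.8 kcal/mol at B3LYP/6-31G(d), 9.4 kcal/mol at B3LYP-D3(BJ)/6-31G(d), 15.1 kcal/mol at B3LYP-D3(BJ)/def2-TZVP and 16.5 kcal/mol at ωB97M-V/def2-TZVP. Each of these can be held against the level that built the geometries. With B3LYP-D3(BJ)/def2-SVP as the reference, B3LYP/6-31G(d)//B3LYP-D3(BJ)/def2-SVP gives a barrier, counted from the separated molecules, that is 6.3 kcal/mol higher, in electronic energy in the gas phase. Next, with B3LYP-D3(BJ)/def2-SVP as the reference, B3LYP-D3(BJ)/6-31G(d)//B3LYP-D3(BJ)/def2-SVP gives a barrier, counted from the separated molecules, that is 1.1 kcal/mol lower, in electronic energy in the gas phase. Last of these, with B3LYP-D3(BJ)/def2-SVP as the reference, B3LYP-D3(BJ)/def2-TZVP//B3LYP-D3(BJ)/def2-SVP gives a barrier, counted from the separated molecules, that is 4.6 kcal/mol higher, in electronic energy in the gas phase.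

One question remains on the barrier: what does a surrounding medium change? Going from the gas phase to a conductor-like polarizable continuum model of toluene at B3LYP-D3(BJ)/def2-SVP, in electronic energy, raises the barrier, counted from the separated molecules, by 1.5 kcal/mol. Then, going from the gas phase to the SMD (solvation model based on density) continuum model of toluene at B3LYP-D3(BJ)/def2-SVP, in electronic energy, moves the barrier, counted from the separated molecules, by 0.5 kcal/mol: the two values count as about the same. For the other solvent, going from the gas phase to a conductor-like polarizable continuum model of acetonitrile at B3LYP-D3(BJ)/def2-SVP, in electronic energy, raises the barrier, counted from the separated molecules, by 2.5 kcal/mol. Finally, going from the gas phase to the SMD (solvation model based on density) continuum model of acetonitrile at B3LYP-D3(BJ)/def2-SVP, in electronic energy, raises the barrier, counted from the separated molecules, by 1.3 kcal/mol.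

Where does the step lead? The path ends with a -66.2 kcal/mol reaction energy at B3LYP-D3(BJ)/def2-SVP in the gas phase, in electronic energy, between the minima at the two ends of the path. The step shows a -67.8 kcal/mol reaction energy at ωB97M-V/def2-TZVP//B3LYP-D3(BJ)/def2-SVP in the gas phase, in electronic energy, between the minima at the two ends of the path. The reaction has a -78.4 kcal/mol reaction energy at ωB97M-V/def2-TZVP//B3LYP-D3(BJ)/def2-SVP in the gas phase, in electronic energy, between the separate, relaxed molecules of the two sides. The blind forecast of -60.0 kcal/mol for the reaction energy in electronic energy between the separate, relaxed molecules of the two sides at ωB97M-V/def2-TZVP//B3LYP-D3(BJ)/def2-SVP in the gas phase proved 18.4 kcal/mol too high.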